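We begin at the board with the ring of five reacting atoms at the saddle point of `C[C:1]#[N+:8][O-:3].CN(Cc1ccccc1)[C:6]#[N:5]>>CN(Cc1ccccc1)[c:6]1[o:3][n:8][c:1](C)[n:5]1`. As drawn, from left to right, this step is a 1,3-dipolar cycloaddition of a nitrile oxide to a cyano group.

Let us read the drawing slowly. On the left, C1 carries a methyl group and is joined to N8, and N8 carries O3. In the second molecule, the cyano group stands on a nitrogen that bears a methyl group and a benzyl group; C6 is the carbon of that cyano group and N5 is its nitrogen. C1-N8 and N5-C6 are drawn as triple bonds on the left. Two bonds form: C1-N5 joins the two molecules at one end, and O3-C6 joins them at the other. On the right, C1, N8, O3, C6 and N5 make up a five-membered ring, with the methyl group on C1 and the nitrogen with its methyl and benzyl groups on C6.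

The saddle point and the minima on both sides are optimised at B3LYP-D3(BJ)/def2-SVP, and every other level is a single point on those structures. How high is the barrier to this ring? How much does that number differ from level to level? What energy separates the two sides? For the energies on our board, here the level is B3LYP-D3(BJ)/def2-SVP in the gas phase, energies are told in electronic energy and a barrier is measured from the separated molecules, save where something else is named.

We take the levels in the order of their names, one functional after another, and within a functional one basis set after another. We write the shifts down before any barrier. In the calculation, in electronic energy in the gas phase, the change from B3LYP-D3(BJ)/def2-SVP to B3LYP-D3(BJ)/6-31G(d)//B3LYP-D3(BJ)/def2-SVP moves the barrier, counted from the separated molecules, by 0.1 kcal/mol: the two values count as about the same. On the next line of the board, in electronic energy in the gas phase, the change from B3LYP-D3(BJ)/def2-SVP to M06-2X/6-311+G(d,p)//B3LYP-D3(BJ)/def2-SVP raises the barrier, counted from the separated molecules, by 5.7 kcal/mol. With the basis set changed once again, in electronic energy in the gas phase, the change from B3LYP-D3(BJ)/def2-SVP to M06-2X/def2-TZVP//B3LYP-D3(BJ)/def2-SVP raises the barrier, counted from the separated molecules, by 7.5 kcal/mol. For our remaining line, in electronic energy in the gas phase, the change from B3LYP-D3(BJ)/def2-SVP to ωB97X-D/6-311+G(d,p)//B3LYP-D3(BJ)/def2-SVP raises the barrier, counted from the separated molecules, by 5.7 kcal/mol.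

Now we turn to the barriers themselves, in the same order of levels. Our starting entry from the calculation is a 6.5 kcal/mol barrier at B3LYP-D3(BJ)/def2-SVP in the gas phase, in electronic energy, above the separated molecules. Next to it we write a 6.4 kcal/mol barrier at B3LYP-D3(BJ)/6-31G(d)//B3LYP-D3(BJ)/def2-SVP in the gas phase, in electronic energy, above the separated molecules. The following entry is a 12.2 kcal/mol barrier at M06-2X/6-311+G(d,p)//B3LYP-D3(BJ)/def2-SVP in the gas phase, in electronic energy, above the separated molecules. Then we add a 14.0 kcal/mol barrier at M06-2X/def2-TZVP//B3LYP-D3(BJ)/def2-SVP in the gas phase, in electronic energy, above the separated molecules. The row closes with a 12.2 kcal/mol barrier at ωB97X-D/6-311+G(d,p)//B3LYP-D3(BJ)/def2-SVP in the gas phase, in electronic energy, above the separated molecules.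

That leaves the question of the two sides, and we start a fresh row for it. The calculation yields a reaction energy of -65.3 kcal/mol at B3LYP-D3(BJ)/def2-SVP in the gas phase, in electronic energy, between the separate, relaxed molecules of the two sides. Our second entry is a reaction energy of -67.1 kcal/mol at B3LYP-D3(BJ)/6-31G(d)//B3LYP-D3(BJ)/def2-SVP in the gas phase, in electronic energy, between the separate, relaxed molecules of the two sides. The third entry is a reaction energy of -65.7 kcal/mol at M06-2X/6-311+G(d,p)//B3LYP-D3(BJ)/def2-SVP in the gas phase, in electronic energy, between the separate, relaxed molecules of the two sides. The fourth is a reaction energy of -64.6 kcal/mol at M06-2X/def2-TZVP//B3LYP-D3(BJ)/def2-SVP in the gas phase, in electronic energy, between the separate, relaxed molecules of the two sides. The row ends with a reaction energy of -65.9 kcal/mol at ωB97X-D/6-311+G(d,p)//B3LYP-D3(BJ)/def2-SVP in the gas phase, in electronic energy, between the separate, relaxed molecules of the two sides.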